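The question: how high is the barrier of this step, and what does that number depend on in the calculation?

The reactant `CC(C)[c:7]1[c:6]([O:10][CH2:4][CH:8]=[CH2:1])cc[cH:3][cH:9]1` has an allyl chain on the ether oxygen O10, which sits on the ring carbon C6, and an isopropyl group on the neighbouring ring carbon C7. The chain runs from O10 through C4 and C8 to C1, with its double bond between C8 and C1. C7 bears no hydrogen. In the product `CC(C)[C@@:7]1([CH2:1][CH:8]=[CH2:4])[C:6](=[O:10])C=C[CH:3]=[CH:9]1`, C7 carries the isopropyl group and the allyl chain, now attached through C1, and C6 is a carbonyl carbon. As drawn, C7-C1 forms and O10-C4 breaks, while C6-O10 and C4-C8 rise to double bonds and C8-C1 drops to a single bond.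

As drawn, from left to right, this step is a Claisen-type [3,3]-sigmatropic rearrangement of an allyl vinyl or allyl aryl ether, sulfide or amine.

The forecaster expected the isopropyl group to raise the barrier somewhat because the new bond must reach a carbon already bearing a branched group. The forecaster reasoned that giving up the aromatic ring would be the main cost. It reasoned that the dienone could not return to a phenol because C7 has no hydrogen. The forecaster thought the new carbonyl and carbon-carbon bonds would repay that cost only in part. It concluded that the product should lie above the reactant.

Energies are given in electronic energy at ωB97M-V/def2-TZVP//B3LYP-D3(BJ)/def2-SVP in the gas phase and a barrier is counted from the reactant at its lowest located minimum, unless something else is named. For this step the calculation gives a barrier that comes to 39.5 kcal/mol in electronic energy above the reactant at its lowest located minimum at ωB97M-V/def2-TZVP//B3LYP-D3(BJ)/def2-SVP in the gas phase. The blind forecast of 33.0 kcal/mol for the barrier in electronic energy above the reactant at its lowest located minimum at ωB97M-V/def2-TZVP//B3LYP-D3(BJ)/def2-SVP in the gas phase came out 6.5 kcal/mol too low.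

The next question is what other levels give on the same geometries. The barrier in electronic energy above the reactant at its lowest located minimum in the gas phase, always with the saddle point and the minima on both sides as optimised at B3LYP-D3(BJ)/def2-SVP, comes to 33.9 kcal/mol at B3LYP-D3(BJ)/def2-SVP, 37.4 kcal/mol at PBE0-D3(BJ)/def2-SVP, 35.4 kcal/mol at PBE0-D3(BJ)/def2-TZVP and 39.5 kcal/mol at ωB97M-V/def2-TZVP. Two shifts belong beside that series. Set against B3LYP-D3(BJ)/def2-SVP, PBE0-D3(BJ)/def2-SVP//B3LYP-D3(BJ)/def2-SVP raises the barrier, counted from the reactant at its lowest located minimum, by 3.5 kcal/mol; both barriers are in electronic energy in the gas phase. Set against B3LYP-D3(BJ)/def2-SVP, PBE0-D3(BJ)/def2-TZVP//B3LYP-D3(BJ)/def2-SVP raises the barrier, counted from the reactant at its lowest located minimum, by 1.5 kcal/mol; both barriers are in electronic energy in the gas phase.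

Last comes where the step leads. The path ends with a reaction energy that comes to 9.9 kcal/mol in electronic energy between the minima at the two ends of the path at ωB97M-V/def2-TZVP//B3LYP-D3(BJ)/def2-SVP in the gas phase. The geometry's own level gives a reaction energy that comes to 11.8 kcal/mol in electronic energy between the minima at the two ends of the path at B3LYP-D3(BJ)/def2-SVP in the gas phase. The calculation also has a reaction energy that comes to 9.6 kcal/mol in electronic energy between the reactant and the product, each at its lowest located minimum at ωB97M-V/def2-TZVP//B3LYP-D3(BJ)/def2-SVP in the gas phase. The blind forecast of 6.0 kcal/mol for the reaction energy in electronic energy between the reactant and the product, each at its lowest located minimum at ωB97M-V/def2-TZVP//B3LYP-D3(BJ)/def2-SVP in the gas phase came out 3.6 kcal/mol too low.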